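A: The drawing: `c1c(ccc(c1)CO[c:1]1[cH:7][cH:5]c2[C@H](COc2c1)N(O)C(=O)N)OC.[CH3:4]>>C12[CH:5][C@@H:7]([C:1](=CC=2OC[C@@H]1N(C(N)=O)O)OCc1ccc(cc1)OC)[CH3:4]`. The forecaster thought the methyl radical would add to C7 and turn that carbon tetrahedral.

B: What class of step is this?

A: As drawn, the step is an addition of a small carbon radical to a carbon of a six-membered aromatic ring.

B: What was the energetic case, then?

A: The forecaster reasoned that the step should cost the ring its aromatic character but gain a carbon-carbon sigma bond. It concluded that the step should be clearly exothermic.

B: And what of the groups on the ring?

A: The forecaster reasoned that the unpaired electron would spread over C5, C1 and the carbon para to C7. It argued that two of those three positions would carry an oxygen donor. That should stabilise the adduct slightly and lower the barrier a little compared with plain benzene.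

B: Did it count on any polar help?

A: The forecaster judged the methyl radical nearly neutral in polarity, so it expected a small effect. It also expected a small cost from the neighbouring benzyloxy group.

B: How did it arrive at a barrier?

A: The forecaster reasoned from methyl addition to a simple arene. It expected weak attraction from the large substrate and the donor stabilisation to bring that barrier down slightly.

B: And the forming bond?

A: The forecaster pictured an early transition state with a long C7-C4 bond. It reasoned that the exothermic character of the step would keep that bond long.

B: Now the calculation. What are its terms?

A: For all that comes, the zero is the isolated molecules, with gas-phase electronic energy. OrbMol v2 (a neural network potential) supplied both energies and geometries.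

B: How high is the climb?

A: The calculation puts the step at an 8.2 kcal/mol barrier. The blind forecast of 8.0 kcal/mol for the barrier lies 0.2 kcal/mol under the calculated value. The path started from one initial conformer.

B: And the energy of the whole step?

A: The step comes with a -17.8 kcal/mol reaction energy, between the separated, relaxed molecules of the two sides.

B: What do the ring bonds at C7 look like?

A: The optimised structures begin with C7-C5 of length 1.38 Å at the path's reactant end and C1-C7 at 1.40 Å in the path's first minimum. The saddle point shows C7-C5 of length 1.41 Å in the transition structure and C1-C7 at 1.43 Å at the saddle. Then come C7-C5 at 1.51 Å at the product end of the path, C1-C7 at 1.51 Å at the end of the path and C7-C4 at 1.54 Å at the product end of the path.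

B: And the new bond at the transition state?

A: The computed structure has C7-C4 of length 2.18 Å in the transition structure. The guess of 2.28 Å for C7-C4 is 0.10 Å longer than the calculated value. The potential stands in for ωB97M-V with def2-TZVPD. To match DFT on like steps, the energy of the separated reactants was raised by four tenths of a kcal/mol.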